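The bond to make and the bond to break are read off `C[Si](C)(C)C[C:2](=[CH2:8])[CH2:7][O:3][C:6](C)=[S:1]>>C[Si](C)(C)C[C:2]([CH2:8][S:1][C:6](C)=[O:3])=[CH2:7]`: S1-C8 forms and O3-C7 breaks.

The step drawn here, read from left to right, is a [3,3] rearrangement of an O-allylic thiono compound to the S-allylic thiolo compound, drawn as one step.

On the left stands the thiono compound, in which C6 carries a methyl group, a double bond to S1 and a single bond to O3. O3 is joined to C7, a methylene carbon, and C7 is joined to C2. C2 is an alkene carbon with a double bond to C8, a methylene end. On the right stands the thiolo compound, in which S1 has two carbon partners, C6 and C8, while O3 is bonded to C6 alone, as a carbonyl oxygen. C6-O3 rises to a double bond and S1-C6 drops to a single bond. On the allylic side, C2-C8 drops to a single bond and C7-C2 rises to a double bond. C8 is a methylene carbon between S1 and C2 in the product, and C7 is the methylene end of its alkene. C2, the middle carbon of the allylic unit, bears a trimethylsilylmethyl group, in which the silicon atom is bonded to a methylene carbon and three methyl groups.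

The comparison is of electronic energies in the gas phase; by reaction energy is meant the difference between the reactant and the product, each at its lowest located minimum; both levels are run on one set of geometries, from B3LYP-D3(BJ)/def2-SVP. From B3LYP-D3(BJ)/def2-SVP to ωB97M-V/def2-TZVP this step's reaction energy goes from -13.8 kcal/mol to -13.9 kcal/mol: a shift of -0.1 kcal/mol. For this class (344 counted steps), shifts run from -1.9 kcal/mol to -0.8 kcal/mol in eight cases of ten, with a median of -1.3 kcal/mol; this step, one of those counted, lies over that span. For a further step in this class, its reaction energy at B3LYP-D3(BJ)/def2-SVP less 1.3 kcal/mol stands for the one at ωB97M-V/def2-TZVP; the margin is 0.6 kcal/mol (how far the span above reaches from its median); that margin is on the change of level alone. Applied to this step, the rule turns -13.8 kcal/mol into -15.1 kcal/mol (less 1.3 kcal/mol), where ωB97M-V/def2-TZVP gives -13.9 kcal/mol, a gap of 1.2 kcal/mol, outside the margin.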